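`C[N-:2][N+:5]#[C:7]C(F)(F)F.CC[C:3]#[CH:9]`

A methyl group on N2 and a trifluoromethyl group on C7 mark the two ends of the three-atom chain in the reaction as drawn, `C[N-:2][N+:5]#[C:7]C(F)(F)F.CC[C:3]#[CH:9]>>CC[c:3]1[n:2](C)[n:5][c:7](C(F)(F)F)[cH:9]1`. As drawn, from left to right, this step is a 1,3-dipolar cycloaddition of a nitrile imine to an alkyne.

The nitrile imine `C[N-:2][N+:5]#[C:7]C(F)(F)F` is an open chain of N2, N5 and C7, with a substituent at each end and none on N5. Formal charges are drawn on its two nitrogen atoms: N2 carries the negative charge and N5 the positive one. A single bond joins N2 to N5, and a triple bond joins N5 to C7. The alkyne `[CH:9]#[C:3]CC` has its triple bond between C3 and C9, at the end of its carbon chain: C3 bears an ethyl group and C9 a hydrogen atom.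

Two bonds form in this step, both between the two molecules. C7-C9 joins the carbon bearing the trifluoromethyl group to the alkyne carbon bearing hydrogen. N2-C3 joins the nitrogen bearing the methyl group to the alkyne carbon bearing the ethyl group. No bond breaks as drawn, and N2 and N5 stay bonded to each other. At the saddle point the reacting atoms form a ring of five atoms. C7-N5 and C9-C3 are triple bonds in the reactants and no longer so in the product.

The product `CC[c:3]1[cH:9][c:7](C(F)(F)F)[n:5][n:2]1C` holds a new five-membered ring, closed by the two new bonds and drawn with no formal charges. N2 keeps its methyl group, C3 its ethyl group, C7 its trifluoromethyl group and C9 its hydrogen atom, while N5 bears no substituent.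

Electronic energies in the gas phase, barriers from the separated molecules; both levels on geometries from B3LYP-D3(BJ)/def2-SVP. This step's barrier reads 8.9 kcal/mol at B3LYP/def2-SVP and 3.5 kcal/mol at B3LYP-D3(BJ)/def2-SVP, a move by -5.4 kcal/mol. In its class, 103 steps computed alike, the same change comes to -5.8 kcal/mol in the median and to between -7.5 kcal/mol and -4.8 kcal/mol in eight of ten: this step lies inside that span. A next step of this class computed alike: its barrier at B3LYP/def2-SVP plus the class's median, give or take 1.7 kcal/mol, is what to expect at B3LYP-D3(BJ)/def2-SVP: it held in eight of ten or more of these steps. On this step itself 8.9 kcal/mol with the median added gives 3.1 kcal/mol, 0.4 kcal/mol from the 3.5 kcal/mol at B3LYP-D3(BJ)/def2-SVP: within that allowance; without the median added the miss is 5.4 kcal/mol; this step is itself among the 103 steps counted.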